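Which bonds change in this step, and what sits at its reacting atoms?

Look at the alkene, `CC(C)/[CH:1]=[CH:6]\C`: C1 carries an isopropyl group and C6 a methyl group, each of these carbons also holds one hydrogen, and the two groups stand cis across the C6-C1 double bond. Its partner, `[N-:3]=[N+:8]=[O:5]`, is an open chain of three atoms, with a formal negative charge on the end nitrogen N3, a formal positive charge on the central nitrogen N8, and O5 at the other end. The product, `CC(C)[C@@H:1]1[N:3]=[N:8][O:5][C@@H:6]1C`, is a five-membered ring of C1, N3, N8, O5 and C6.

The step drawn here, read from left to right, is a 1,3-dipolar cycloaddition of nitrous oxide to an alkene.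

Two bonds form: N3-C1 at the carbon bearing the isopropyl group, and O5-C6 at the carbon bearing the methyl group. C6-C1 drops to a single bond, and O5-N8 drops to a single bond. N3 and N8 carry no formal charge on the product side, and C1 and C6 are stereocentres there.

Both levels are run on one set of geometries, from B3LYP-D3(BJ)/def2-SVP; by reaction energy is meant the difference between the separate, relaxed molecules of the two sides; all energies are electronic energies in the gas phase.

From B3LYP-D3(BJ)/def2-SVP to B3LYP-D3(BJ)/def2-TZVP this step's reaction energy goes from -9.4 kcal/mol to -5.3 kcal/mol: a shift of +4.1 kcal/mol.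

Over 284 counted steps of this class, the median shift is +4.0 kcal/mol, with eight of ten between +3.4 kcal/mol and +4.7 kcal/mol; this step, one of those counted, lies inside that span.

On a further step of the class, add 4.0 kcal/mol to the value at B3LYP-D3(BJ)/def2-SVP, and the result estimates that step's reaction energy at B3LYP-D3(BJ)/def2-TZVP, give or take 0.7 kcal/mol, that span's farthest reach from its median; that margin is on the change of level alone.

Applied to this step, the rule turns -9.4 kcal/mol into -5.4 kcal/mol (plus 4.0 kcal/mol); the calculation at B3LYP-D3(BJ)/def2-TZVP has -5.3 kcal/mol; the difference, 0.1 kcal/mol, is inside the margin; the rule aside, 4.1 kcal/mol separates the value at B3LYP-D3(BJ)/def2-SVP from the value at B3LYP-D3(BJ)/def2-TZVP.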